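The ring of atoms in which the bonds change can be read from the reaction as drawn: `N#CC[C:1](CC#N)=[S+:9][O-:5].C[C:3]#[C:7]Br>>C[C:3]1=[C:7](Br)[O:5][S:9][C:1]1(CC#N)CC#N`. Two molecules stand on the left. In `N#CC[C:1](CC#N)=[S+:9][O-:5]` the carbon C1 carries two cyanomethyl groups and a double bond to S9, and S9, drawn with a positive formal charge, carries O5, drawn with a negative one. In `C[C:3]#[C:7]Br` a triple bond joins C3, which bears the methyl group, to C7, which bears the bromine. Each molecule has two ends to offer: C1 and O5 close the chain of three atoms C1, S9, O5, and C3 and C7 are the two atoms of the triple bond. Joining end to end closes a path through all of them, and at the saddle point these reacting atoms form a ring of five atoms.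

Which end meets which is given by the product as drawn, `C[C:3]1=[C:7](Br)[O:5][S:9][C:1]1(CC#N)CC#N`: C1 is bonded to C3, the carbon with the methyl group, and O5 is bonded to C7, the carbon with the bromine. Two bonds form in this step, C1-C3 and O5-C7. C1-S9 drops to a single bond. C3-C7 stands as a double bond in the product. Going round the drawn product, the ring holds five atoms in the order C1, C3, C7, O5, S9, and both formal charges are gone. C1 now has four single bonds, to the two cyanomethyl groups, to S9 and to C3. The cyano groups and their methylene carbons change no bond in this step, and the methyl group and the bromine stay on their carbons.

The height of the saddle point between these structures is a matter for the calculation. Each number in a solvent rests on single points at the gas-phase geometries, in electronic energy at B3LYP-D3(BJ)/def2-SVP, and is set against the gas phase; the barrier is counted from the complex of the two partners; up to 0.5 kcal/mol counts as about the same. For the closure of this ring the calculation gives a barrier of 23.6 kcal/mol in the gas phase. In acetonitrile the conductor-like model raises the barrier by 1.3 kcal/mol and SMD raises it by 0.7 kcal/mol. S9 stays bonded to both C1 and O5 from the left side of the drawn reaction to the right. In toluene the conductor-like model raises the barrier by 0.7 kcal/mol and SMD raises it by 0.4 kcal/mol: the second counts as about the same as in the gas phase. In the conductor-like model the barrier comes out 0.6 kcal/mol higher in acetonitrile than in toluene. The charges are IAO charges. The labelled atoms are the carbon C1, the sulfur S9 and the oxygen O5 on one side and the two triple-bonded carbons C3 and C7 on the other; at them C1-C3 and O5-C7 form, C1-S9 drops to a single bond, C3-C7 goes from a triple to a double bond, and S9-O5 is drawn single on both sides. At the transition state the labelled atoms bear 0.40 e less charge, signs aside, than at the reactant end of the path. In every 100 steps computed alike whose labelled atoms bear over 0.10 e less charge, signs aside, at the transition state, acetonitrile in the conductor-like model lowers the barrier in 31, raises it in 34 and leaves it about the same in 35: this step belongs to the 34 with the higher barrier; in SMD acetonitrile raises this step's barrier. A basis as small as def2-SVP describes oxidised sulfur poorly. This step's gas-phase barrier is better taken from ωB97M-V/def2-TZVP, which on the same geometries gives 31.4 kcal/mol.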